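Two bonds have to be made in `C[C:6]#[N+:1][CH2-:9].C[C:3](C)=[CH:2]C(F)F>>C[C:6]1=[N:1][CH2:9][C@H:2](C(F)F)[C:3]1(C)C`: C6-C3 and C9-C2. The same reactants, `C[C:6]#[N+:1][CH2-:9]` and `C[C:3](C)=[CH:2]C(F)F`, can also join the other way round, as `C[C:6]#[N+:1][CH2-:9].C[C:3](C)=[CH:2]C(F)F>>C[C:6]1=[N:1][CH2:9][C:3](C)(C)[C@H:2]1C(F)F`, where C6-C2 and C9-C3 form. On either route C3-C2 drops to a single bond, and C6-N1 drops from a triple to a double bond.

The drawn structures define the fork. In the ylide-like partner, N1 stands between C6 and C9: C6 is triple-bonded to the positive N1 and carries a methyl group, while C9 is a methylene end with the formal negative charge. In the other partner, C3 carries two methyl groups, and C2 carries a hydrogen and the difluoromethyl group. The methyl-bearing carbon at substituted carbon path joins C6 to C3; the methyl-bearing carbon at unsubstituted carbon path joins C6 to C2 (here and below, "unsubstituted" is only shorthand for less substituted, since C2 does carry the difluoromethyl group). Either way the drawn product has a five-membered ring: `CC1=NC[C@H](C(F)F)C1(C)C` on one path, `CC1=NCC(C)(C)[C@H]1C(F)F` on the other.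

The structures leave several matters open. At each transition state, which of the two new bonds is the shorter? How high is each barrier? Do the two paths part on either count?

Consider the methyl-bearing carbon at substituted carbon path. In the optimised structure, C6-C3 at the transition state of the methyl-bearing carbon at substituted carbon path, 2.40 Å, is shorter than C9-C2, 2.55 Å. The rival path poses the same question, and there C6-C2 at the transition state of the methyl-bearing carbon at unsubstituted carbon path, 2.43 Å, is shorter than C9-C3, 2.54 Å.

Lengths describe each saddle point in ångströms, and bond orders take up the next matter. The bond orders are of Wiberg's kind, in the IAO basis, at B3LYP-D3(BJ)/def2-SVP. Which of the two new bonds has come further on each path, and is the answer the same for both? In the calculation, at the transition state of the methyl-bearing carbon at substituted carbon path, C6-C3 and C9-C2 are about equally far along, and C9-C3 and C6-C2 are about equally far along at the transition state of the methyl-bearing carbon at unsubstituted carbon path. Set side by side, the two paths are about the same in the mean share of their change in bond order that the two forming bonds have made and the synchronicity, all at the transition state. As for the place of the saddle point between reactants and products, the transition state is early in both paths.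

The heights of these two transition states come next. The setting, unless another is named: electronic energy, ωB97M-V/def2-TZVP//B3LYP-D3(BJ)/def2-SVP, the gas phase, with a barrier measured from the separated molecules. With that setting, the barrier in electronic energy above the separated molecules at ωB97M-V/def2-TZVP//B3LYP-D3(BJ)/def2-SVP in the gas phase on the methyl-bearing carbon at substituted carbon path, 5.8 kcal/mol, and that on the methyl-bearing carbon at unsubstituted carbon path, 6.2 kcal/mol, are about the same. Stated as a gap, the barrier in electronic energy above the separated molecules at ωB97M-V/def2-TZVP//B3LYP-D3(BJ)/def2-SVP in the gas phase of the methyl-bearing carbon at unsubstituted carbon path and that of the methyl-bearing carbon at substituted carbon path lie 0.4 kcal/mol apart, which counts as about the same. On the choice between the two pairings, the methyl-bearing carbon at substituted carbon path and the methyl-bearing carbon at unsubstituted carbon path lie too close to name a winner.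

Does the pairing leave a mark on the products? Turning from the transition states to the two rings, the reaction energy in electronic energy between the separate, relaxed molecules of the two sides at ωB97M-V/def2-TZVP//B3LYP-D3(BJ)/def2-SVP in the gas phase on the methyl-bearing carbon at substituted carbon path, -77.0 kcal/mol, and that on the methyl-bearing carbon at unsubstituted carbon path, -77.3 kcal/mol, are about the same.

Last comes the pair of barriers from the method that supplied the geometries: the barrier in electronic energy above the separated molecules at B3LYP-D3(BJ)/def2-SVP in the gas phase on the methyl-bearing carbon at unsubstituted carbon path, 1.2 kcal/mol, is lower than that on the methyl-bearing carbon at substituted carbon path, 2.4 kcal/mol.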